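The forecaster could see the two drawn structures, the list of bonds that change, and the level and medium of the calculation; it could see no energy, no length and no bond order. The reactant is `C[CH:5]([OH:3])[C:7](C(N)N)=[CH2:4]` and the product is `C[C:5](=[O:3])[CH:7](C(N)N)[CH3:4]`. In the reactant, C5 carries a methyl group, the hydrogen H5 and the hydroxyl group made of O3 and H3, and it is bonded to C7. C7 is joined by a double bond to the methylene carbon C4 and also bears the carbon with two amino groups. In the product, the former H5 sits on C7 and the former H3 sits on C4. Four bonds to hydrogen therefore change: C7-H5 forms, C4-H3 forms, C5-H5 breaks and O3-H3 breaks. In the drawn structures C5-O3 rises to a double bond and C7-C4 drops to a single bond. The reacting atoms form a ring of six atoms at the transition state.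

The forecaster reasoned that a hydrogen shift between two adjacent carbons would force a sharply bent three-centre arrangement. It reasoned further that the small ring needed to hand H3 over would be cramped as well, so it expected a high barrier in spite of a product that it judged to be much the more stable side. On the position of the transition state, the forecaster argued that the energy released should keep it from being late. The forecaster thought that four bond changes happening at once would push it toward the middle, so it guessed a central transition state. For H5 it expected a place roughly between C5 and C7, with the breaking bond expected to be somewhat shorter than the forming one.

The geometry of the saddle point comes next. The calculation gives C7-H5 at 1.23 Å and C4-H3 at 2.05 Å and C5-H5 at 1.57 Å and O3-H3 at 1.00 Å at the transition state. For what follows, by bond order is meant the Wiberg bond order in the IAO basis, by charge the IAO charge, at B3LYP-D3(BJ)/def2-SVP on the data set's geometries. For the hydrogen on the carbon side the calculation gives a bond order of 0.57 for C7-H5 at the transition state and a bond order of 0.28 for C5-H5. For the hydroxyl hydrogen it gives a bond order of 0.75 for O3-H3 and a bond order of 0.10 for C4-H3. On how far each of the H5 bonds has changed: C7-H5 has made 63% of its change in bond order, and C5-H5 has made 70% of its change in bond order. On the H3 bonds: C4-H3 has made 11% of its change in bond order, and O3-H3 has made 14% of its change in bond order. Between the two forming bonds, C7-H5 is further along than C4-H3 at the transition state. Between the two breaking bonds, at the transition state, O3-H3 is less advanced than C5-H5. Over all four, the four forming and breaking bonds have made 39% of their change in bond order on average at the transition state, and the calculation gives a synchronicity of 0.54 at the transition state. The two skeletal bonds show a bond order of 1.22 for C5-O3 at the transition state and a bond order of 1.29 for C7-C4. The charges at the two ends of the H3 transfer are 0.34 e on H3 and -0.62 e on C4.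

The remaining question is how high the saddle point lies. On the energies: unless something else is named, an energy here is an electronic energy at B3LYP-D3/TZVP in the gas phase, and a barrier is counted from the reactant as the data set optimised it on its own. The saddle point and the energies, at B3LYP-D3/TZVP, come from the RGD1 data set, which assigned the saddle point to this reaction with a trained classifier and reports no path followed from it at a DFT level; ours, on the data set's geometries, are the bond orders and charges, at B3LYP-D3(BJ)/def2-SVP. The calculation gives a barrier in electronic energy at B3LYP-D3/TZVP in the gas phase (above the reactant as the data set optimised it on its own) that comes to 66.8 kcal/mol. For the two sides it gives a reaction energy in electronic energy at B3LYP-D3/TZVP in the gas phase (between the molecules of the two sides, each as the data set optimised it on its own) that comes to -19.0 kcal/mol. For the way back it gives a reverse barrier of 85.8 kcal/mol in electronic energy at B3LYP-D3/TZVP in the gas phase (above the product as the data set optimised it on its own).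

The verdicts can now be taken item by item. On the barrier: the blind forecast of 58.0 kcal/mol for the barrier in electronic energy at B3LYP-D3/TZVP in the gas phase (above the reactant as the data set optimised it on its own) lies 8.8 kcal/mol under the calculated value. On the forming bond of H5: the blind forecast of 1.42 Å for C7-H5 at the transition state is 0.19 Å longer than the calculated value. On the breaking bond of H5: the forecast of 1.32 Å for C5-H5 is 0.25 Å shorter than the calculated value. On the position of the saddle point: the blind forecast that the transition state would be central does not hold: the saddle point is early.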